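`COC(OC)[C@:4](C)([CH2:2][CH:6]=[CH2:9])[CH:5]=[CH2:7]`

A: Start with the bonds. C9-C7 forms and C2-C4 breaks. Those are the two sigma changes, and everything else is a matter of the double bonds between them.

B: Show me the atoms in the molecule.

A: The reactant is `COC(OC)[C@:4](C)([CH2:2][CH:6]=[CH2:9])[CH:5]=[CH2:7]`. C4 is the quaternary carbon: it bears a methyl group, the dimethyl acetal carbon, the vinyl group C5-C7 and the allyl group that begins at C2. C7 and C9 are the two terminal methylene carbons.

B: And the double bonds?

A: C9-C6 drops to a single bond and C5-C7 drops to a single bond. C6-C2 rises to a double bond and C4-C5 rises to a double bond. The product is `COC(OC)/[C:4](C)=[CH:5]\[CH2:7][CH2:9][CH:6]=[CH2:2]`, where the alkene at C4 carries the methyl and the acetal carbon.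

B: Count the reacting atoms for me.

A: C4, C5, C7, C9, C6, C2. At the saddle point they form a ring of six atoms, and its shape in the calculation is a boat.

B: Where were the geometries found?

A: The saddle point and the minima on both sides were optimised at B3LYP-D3(BJ)/def2-SVP. Every other level is a single point on those structures.

B: Then the open questions. How high is the barrier at the geometry's own level? What does each other level give for it? How does the reaction energy come out at each?

A: The convention comes before any energy: barriers are counted from the reactant at its lowest located minimum; unless something else is named they are given in electronic energy, in the gas phase, at B3LYP-D3(BJ)/def2-SVP.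

B: Now the barriers.

A: For this boat saddle point, with the saddle point and the minima on both sides kept as optimised at B3LYP-D3(BJ)/def2-SVP, the barrier in electronic energy above the reactant at its lowest located minimum in the gas phase comes to 37.3 kcal/mol at B3LYP-D3(BJ)/def2-SVP, 40.1 kcal/mol at B3LYP/6-31G(d), 43.8 kcal/mol at M06-2X/6-311+G(d,p), 40.4 kcal/mol at PBE0-D3(BJ)/def2-TZVP, 45.9 kcal/mol at ωB97X-D/6-311+G(d,p) and 46.1 kcal/mol at ωB97X-D/def2-SVP.

B: The reaction energies next, in the order of the level names.

A: At the geometry's own level the rearrangement has a -2.0 kcal/mol reaction energy in electronic energy between the separate, relaxed molecules of the two sides at B3LYP-D3(BJ)/def2-SVP in the gas phase. Beside it stands a -4.3 kcal/mol reaction energy in electronic energy between the separate, relaxed molecules of the two sides at B3LYP/6-31G(d)//B3LYP-D3(BJ)/def2-SVP in the gas phase.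

B: And the remaining four?

A: One single point yields a 0.3 kcal/mol reaction energy in electronic energy between the separate, relaxed molecules of the two sides at M06-2X/6-311+G(d,p)//B3LYP-D3(BJ)/def2-SVP in the gas phase. Another yields a -1.8 kcal/mol reaction energy in electronic energy between the separate, relaxed molecules of the two sides at PBE0-D3(BJ)/def2-TZVP//B3LYP-D3(BJ)/def2-SVP in the gas phase. The last pair comprises a -0.9 kcal/mol reaction energy in electronic energy between the separate, relaxed molecules of the two sides at ωB97X-D/6-311+G(d,p)//B3LYP-D3(BJ)/def2-SVP in the gas phase and a -1.4 kcal/mol reaction energy in electronic energy between the separate, relaxed molecules of the two sides at ωB97X-D/def2-SVP//B3LYP-D3(BJ)/def2-SVP in the gas phase.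

B: Now the shifts of the barrier against the geometry's own level, same order.

A: To begin, going from B3LYP-D3(BJ)/def2-SVP to B3LYP/6-31G(d)//B3LYP-D3(BJ)/def2-SVP, in electronic energy in the gas phase, raises the barrier, counted from the reactant at its lowest located minimum, by 2.9 kcal/mol. Next, going from B3LYP-D3(BJ)/def2-SVP to M06-2X/6-311+G(d,p)//B3LYP-D3(BJ)/def2-SVP, in electronic energy in the gas phase, raises the barrier, counted from the reactant at its lowest located minimum, by 6.6 kcal/mol.

B: Go on.

A: Then, going from B3LYP-D3(BJ)/def2-SVP to PBE0-D3(BJ)/def2-TZVP//B3LYP-D3(BJ)/def2-SVP, in electronic energy in the gas phase, raises the barrier, counted from the reactant at its lowest located minimum, by 3.1 kcal/mol. After that, going from B3LYP-D3(BJ)/def2-SVP to ωB97X-D/6-311+G(d,p)//B3LYP-D3(BJ)/def2-SVP, in electronic energy in the gas phase, raises the barrier, counted from the reactant at its lowest located minimum, by 8.6 kcal/mol.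

B: And the one that is left?

A: Finally, going from B3LYP-D3(BJ)/def2-SVP to ωB97X-D/def2-SVP//B3LYP-D3(BJ)/def2-SVP, in electronic energy in the gas phase, raises the barrier, counted from the reactant at its lowest located minimum, by 8.8 kcal/mol.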